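`C[C:2](C)=[O+:1][O-:8].N#Cc1cccc(C[OH:9])c1`

Two methyl groups sit on C2 of the left-hand molecule `C[C:2](C)=[O+:1][O-:8]`, and O1, next to C2, is also bonded to O8. In the other molecule on that side, `N#Cc1cccc(C[OH:9])c1`, O9 carries H9 and a methylene group, and that methylene group stands on a benzene ring. The reaction as drawn is `C[C:2](C)=[O+:1][O-:8].N#Cc1cccc(C[OH:9])c1>>C[C:2](C)([O:1][OH:8])[O:9]Cc1cccc(C#N)c1`.

The step drawn here, read from left to right, is an addition of the O-H bond of a single water or alcohol molecule across a carbonyl oxide, computed in the gas phase.

What are the two molecules on the left? The first is a chain of three heavy atoms, C2, O1 and O8, with a double bond between C2 and O1, a formal positive charge on O1 and a formal negative charge on O8. The second is an alcohol whose ring also bears a cyano group, with one ring carbon lying between the carbon that holds the cyano group and the carbon that holds the methylene group.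

What stands on the right? There is one molecule, `C[C:2](C)([O:1][OH:8])[O:9]Cc1cccc(C#N)c1`, and it bears no formal charge. C2 carries four singly bonded partners: two methyl groups, O1 and O9. O1 links C2 to O8, and O8 ends in H9, which makes a hydroperoxy group. O9 links C2 to the methylene group as an ether oxygen.

Which bonds are new and which are gone? Two bonds form: C2-O9 joins the alcohol oxygen to the carbon of the carbonyl oxide, and O8-H9 caps the terminal oxygen. One bond breaks, O9-H9, as H9 passes from O9 to O8. C2-O1 drops to a single bond.

Reaction energies are differences between the separate, relaxed molecules of the two sides; all energies are electronic energies in the gas phase; both levels are run on one set of geometries, from B3LYP-D3(BJ)/def2-SVP. This step's reaction energy is -44.5 kcal/mol at M06-2X/def2-TZVP and -43.6 kcal/mol at ωB97M-V/def2-TZVP, a shift of +0.9 kcal/mol. Over 95 counted steps of this class, the median shift is +1.6 kcal/mol and eight of ten fall between +0.5 kcal/mol and +2.2 kcal/mol; among those counted, this step lies inside that span. As to a further step of the class, add 1.6 kcal/mol to the value at M06-2X/def2-TZVP, and the result estimates its reaction energy at ωB97M-V/def2-TZVP; the margin is 1.1 kcal/mol, as far as that span reaches from the median; the margin is on the shift between the two levels alone, not on how accurate either level is. Applied to this step, the rule turns -44.5 kcal/mol into -42.9 kcal/mol (plus 1.6 kcal/mol); the value computed at ωB97M-V/def2-TZVP is -43.6 kcal/mol; the difference, 0.7 kcal/mol, is inside the margin.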